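Two bonds have to break in `C[C:1]1(C)[N:2]=[N:9][C:5](C)(C)[S:4]1>>C[C:1](C)=[S+:4][C-:5](C)C.[N:2]#[N:9]`: C1-N2 and N9-C5. None is drawn as forming. The reactant, `C[C:1]1(C)[N:2]=[N:9][C:5](C)(C)[S:4]1`, is a five-membered ring of two carbons, two nitrogens and one sulfur, and each ring carbon bears two methyl groups. With both bonds gone, the two nitrogens leave as one molecule, `N#N`, with N2-N9 rising to a triple bond, and the remaining fragment, `C[C:1](C)=[S+:4][C-:5](C)C`, is open-chain: C1-S4 rises to a double bond, S4 carries a positive formal charge and C5 a negative one.

The step drawn here, read from left to right, is a loss of dinitrogen from a 2,5-dihydro-1,3,4-thiadiazole to a reactive thiocarbonyl ylide, which goes on to a thiirane in the Barton-Kellogg olefination.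

What is the height of this step, and what happens to that height when the kind of energy or the method changes? How many different numbers can one saddle point carry?

The level is ωB97M-V/def2-TZVP//B3LYP-D3(BJ)/def2-SVP in the gas phase and the energies are given in electronic energy, unless something else is named; a barrier is counted from the reactant at its lowest located minimum. For this saddle point the calculation gives a barrier in electronic energy above the reactant at its lowest located minimum at ωB97M-V/def2-TZVP//B3LYP-D3(BJ)/def2-SVP in the gas phase that comes to 36.4 kcal/mol.

Next come the kinds of energy, taken in turn. Zero-point energy brings a barrier in electronic energy with zero-point energy above the reactant at its lowest located minimum at ωB97M-V/def2-TZVP//B3LYP-D3(BJ)/def2-SVP in the gas phase that comes to 33.4 kcal/mol. In parallel, going from electronic energy to electronic energy with zero-point energy at B3LYP-D3(BJ)/def2-SVP in the gas phase lowers the barrier, counted from the reactant at its lowest located minimum, by 3.0 kcal/mol. The enthalpy figure is a barrier in enthalpy above the reactant at its lowest located minimum at ωB97M-V/def2-TZVP//B3LYP-D3(BJ)/def2-SVP in the gas phase that comes to 34.1 kcal/mol, and going from electronic energy to enthalpy at B3LYP-D3(BJ)/def2-SVP in the gas phase lowers the barrier, counted from the reactant at its lowest located minimum, by 2.3 kcal/mol. The harmonic free energy gives a barrier in free energy (harmonic, 1 atm) above the reactant at its lowest located minimum at ωB97M-V/def2-TZVP//B3LYP-D3(BJ)/def2-SVP in the gas phase that comes to 32.2 kcal/mol, and going from electronic energy to free energy (harmonic, 1 atm) at B3LYP-D3(BJ)/def2-SVP in the gas phase lowers the barrier, counted from the reactant at its lowest located minimum, by 4.2 kcal/mol. With the low modes treated after Grimme, the free energy gives a barrier in free energy (low modes after Grimme, 1 atm) above the reactant at its lowest located minimum at ωB97M-V/def2-TZVP//B3LYP-D3(BJ)/def2-SVP in the gas phase that comes to 32.1 kcal/mol, and going from electronic energy to free energy (low modes after Grimme, 1 atm) at B3LYP-D3(BJ)/def2-SVP in the gas phase lowers the barrier, counted from the reactant at its lowest located minimum, by 4.3 kcal/mol.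

The standard state of a free energy names the reference concentration or pressure of each dissolved species at which that free energy is quoted. On the harmonic treatment, the concentration reference gives a barrier in free energy (harmonic, 1 M) above the reactant at its lowest located minimum at ωB97M-V/def2-TZVP//B3LYP-D3(BJ)/def2-SVP in the gas phase that comes to 32.2 kcal/mol, and going from electronic energy to free energy (harmonic, 1 M) at B3LYP-D3(BJ)/def2-SVP in the gas phase lowers the barrier, counted from the reactant at its lowest located minimum, by 4.2 kcal/mol. After Grimme, it gives a barrier in free energy (low modes after Grimme, 1 M) above the reactant at its lowest located minimum at ωB97M-V/def2-TZVP//B3LYP-D3(BJ)/def2-SVP in the gas phase that comes to 32.1 kcal/mol, and going from electronic energy to free energy (low modes after Grimme, 1 M) at B3LYP-D3(BJ)/def2-SVP in the gas phase lowers the barrier, counted from the reactant at its lowest located minimum, by 4.3 kcal/mol.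

The structures now stay fixed and the method alone is exchanged. Keeping the structures of the saddle point and of the minima on both sides as B3LYP-D3(BJ)/def2-SVP gave them, the barrier in electronic energy above the reactant at its lowest located minimum in the gas phase is 31.0 kcal/mol at B3LYP-D3(BJ)/def2-SVP, 26.5 kcal/mol at B3LYP-D3(BJ)/def2-TZVP, 39.1 kcal/mol at M06-2X/6-31G(d), 33.4 kcal/mol at PBE0-D3(BJ)/def2-TZVP and 36.4 kcal/mol at ωB97M-V/def2-TZVP. Within the same functional, going from B3LYP-D3(BJ)/def2-SVP to B3LYP-D3(BJ)/def2-TZVP//B3LYP-D3(BJ)/def2-SVP, in electronic energy in the gas phase, lowers the barrier, counted from the reactant at its lowest located minimum, by 4.5 kcal/mol. Turning to a second functional, going from B3LYP-D3(BJ)/def2-SVP to PBE0-D3(BJ)/def2-TZVP//B3LYP-D3(BJ)/def2-SVP, in electronic energy in the gas phase, raises the barrier, counted from the reactant at its lowest located minimum, by 2.4 kcal/mol. With a third, going from B3LYP-D3(BJ)/def2-SVP to M06-2X/6-31G(d)//B3LYP-D3(BJ)/def2-SVP, in electronic energy in the gas phase, raises the barrier, counted from the reactant at its lowest located minimum, by 8.1 kcal/mol.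

That leaves where the step leads: the two products at the end of the path. The step ends with a reaction energy of 15.9 kcal/mol in electronic energy between the minima at the two ends of the path at B3LYP-D3(BJ)/def2-SVP in the gas phase. The path also carries a reaction energy of 14.5 kcal/mol in electronic energy between the minima at the two ends of the path at ωB97M-V/def2-TZVP//B3LYP-D3(BJ)/def2-SVP in the gas phase.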